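Bonds to make and break in `CC[C:2]#[N+:7][CH2-:6].NC(=O)[CH:9]=[CH2:8]>>CC[C:2]1=[N:7][CH2:6][CH2:8][C@@H:9]1C(N)=O`: two form, C2-C9 and C6-C8, and none breaks.

As drawn, from left to right, this step is a 1,3-dipolar cycloaddition of a nitrile ylide to an alkene.

The ylide `[CH2-:6][N+:7]#[C:2]CC` is a chain of three atoms, C2, N7 and C6. C2 carries an ethyl group and is triply bonded to N7, N7 bears the formal positive charge, and C6 is a methylene carbon with the formal negative charge. The alkene `[CH2:8]=[CH:9]C(N)=O` has a terminal methylene carbon, C8, double-bonded to C9, and C9 carries one hydrogen and the amide group.

The product side is a single molecule, `CC[C:2]1=[N:7][CH2:6][CH2:8][C@@H:9]1C(N)=O`, with a five-membered ring made of C2, N7, C6, C8 and C9. The new bond C2-C9 links the carbon with the ethyl group to the carbon with the amide group, and the new bond C6-C8 links the two methylene carbons. C9-C8 drops to a single bond. The ring has a double bond between C2 and N7, where the ylide has a triple one, and this makes the product a cyclic imine. Neither formal charge is left. C9 is now a stereocentre, drawn as one configuration, with hydrogen, the amide group, C2 and C8 around it.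

Both levels are run on one set of geometries, from B3LYP-D3(BJ)/def2-SVP; the comparison is of electronic energies in the gas phase; reaction energies are differences between the separate, relaxed molecules of the two sides. This step's reaction energy is -72.3 kcal/mol at B3LYP-D3(BJ)/def2-SVP and -78.1 kcal/mol at ωB97M-V/def2-TZVP, a shift of -5.8 kcal/mol. Within the class, over 262 counted steps, the shift has its median at -6.6 kcal/mol; -7.9 kcal/mol to -5.8 kcal/mol holds eight of ten; this step is among those counted and lies at the upper end of that span. Given a further step of the class, the estimate of the reaction energy at ωB97M-V/def2-TZVP is the value at B3LYP-D3(BJ)/def2-SVP less 6.6 kcal/mol; 1.3 kcal/mol is the margin (how far that span reaches from its median); it is the shift's spread that the margin measures: how near either level comes to the true value is another matter. Worked on this step, -72.3 kcal/mol less 6.6 kcal/mol makes -78.9 kcal/mol; at ωB97M-V/def2-TZVP the calculation gives -78.1 kcal/mol, a gap of 0.8 kcal/mol, inside the margin.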